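`C[c:8]1[cH:3][cH:1]c(=O)o[cH:5]1.CS[C:2]#[C:9]C`

What does swapping the methyl group on C8 for a trifluoromethyl group do to this reaction?

Begin with what stays the same. In both reactions the alkyne `CC#CSC` adds across a six-membered ring, and the methyl member as drawn runs `C[c:8]1[cH:3][cH:1]c(=O)o[cH:5]1.CS[C:2]#[C:9]C>>CS[C:2]1=[C:9](C)[C@H:5]2OC(=O)[C@@H:1]1[CH:3]=[C:8]2C`. In each member two bonds form, C1-C2 and C5-C9. C2 is the alkyne carbon that carries the sulfur, and C9 is the one that carries the methyl group. In the product, the ring oxygen and the carbonyl carbon form a bridge between C1 and C5.

The one change sits on the ring, and the trifluoromethyl partner is `O=c1o[cH:5][c:8](C(F)(F)F)[cH:3][cH:1]1`. No new bond forms at C8. It stands directly next to C5, which gains a bond, and it reaches C1 through C3. That leaves two things to ask: what happens to the barrier, and what differs at the transition state?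

Take the barrier. The level is ωB97M-V/def2-TZVP//B3LYP-D3(BJ)/def2-SVP in the gas phase and the energies are given in electronic energy, unless something else is named; a barrier is counted from the separated molecules. Going from the trifluoromethyl member to the methyl member raises the barrier in electronic energy above the separated molecules at ωB97M-V/def2-TZVP//B3LYP-D3(BJ)/def2-SVP in the gas phase by 3.2 kcal/mol, from 21.2 kcal/mol to 24.4 kcal/mol.

Now look at each transition state in turn. The bond orders are of Wiberg's kind, in the IAO basis and the charges are IAO charges, at B3LYP-D3(BJ)/def2-SVP. The transition state is early in both members. The two members are about the same in the mean share of their change in bond order that the two forming bonds have made and the charge on C2, all at the transition state.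

Let us spend our attention on what differs. C5 is the neighbour of the changed group. The next bond to ask about is C5-C9. Has it come further than C1-C2 in the trifluoromethyl member? At the transition state of the trifluoromethyl member, C5-C9 is further along than C1-C2. How evenly do the two new bonds change in each member? The synchronicity at the transition state of the trifluoromethyl member, 0.26, is smaller than that at the transition state of the methyl member, 0.77.

Next, look at the two ends of C5-C9. The charge on C5 at the transition state of the trifluoromethyl member, 0.13 e, is more positive than that at the transition state of the methyl member, 0.10 e, and the charge on C9 at the transition state of the methyl member, -0.04 e, is more negative than that at the transition state of the trifluoromethyl member, -0.01 e.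

Where does the step end? The reaction energy in electronic energy between the separate, relaxed molecules of the two sides at ωB97M-V/def2-TZVP//B3LYP-D3(BJ)/def2-SVP in the gas phase for the trifluoromethyl member, -40.6 kcal/mol, and that for the methyl member, -40.7 kcal/mol, are about the same.

One reacting atom remains, C1, the other ring carbon that gains a bond. The charge on C1 at the transition state of the methyl member, -0.20 e, is more positive than that at the transition state of the trifluoromethyl member, -0.28 e.

Which way does the charge on C1 go with the barrier in this pair?

In this pair the lower barrier in electronic energy above the separated molecules at ωB97M-V/def2-TZVP//B3LYP-D3(BJ)/def2-SVP in the gas phase goes with the more negative charge on C1 at the transition state.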